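`O=[N+]([O-])c1cccc([C@H:4]2[CH:1]=[CH:6][CH2:3][S@@:2](=O)[O:5]2)c1>>O=[N+]([O-])c1cccc(/[CH:4]=[CH:1]\[CH:6]=[CH2:3])c1.O=[S:2]=[O:5]`

`O=[S@@:2]1[CH2:3][CH:6]=[CH:1][C@H:4](c2ccc(Cl)cc2)[O:5]1>>O=[S:2]=[O:5].Clc1ccc(/[CH:4]=[CH:1]\[CH:6]=[CH2:3])cc1`

One class holds both reactions shown: taken from left to right as drawn, either one is a retro-hetero-Diels-Alder loss of sulfur dioxide from a sultine to a diene.

Both the 3-nitrophenyl member and the 4-chlorophenyl member have the same core on the left-hand side: a six-membered sultine ring of C4, C1, C6, C3, S2 and O5, with a double bond between C1 and C6, a methylene carbon at C3 and one further oxygen on S2. The right-hand side of each reaction holds two separate molecules: sulfur dioxide, which contains S2 and O5, and an open-chain diene that runs C4, C1, C6, C3.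

The ring opens at two places. C3-S2 breaks. C4-O5 breaks. No new connection between atoms appears on the right-hand side, and the bonds it has in their place are multiple bonds. C3-C6 rises to a double bond. C1-C4 rises to a double bond. O5-S2 rises to a double bond. C6-C1 drops to a single bond. The stereocentres at C4 and S2 are gone on the right-hand side, where C1-C4 is drawn with the aryl group and C6 cis.

The one group changed is the aryl group: 3-nitrophenyl in one member, 4-chlorophenyl in the other. On both sides it is bonded directly to C4, an atom whose bonds change. The varied substituents themselves sit further off on that aryl ring: the nitro group meta and the chlorine para to the ring carbon attached to C4.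

For both members the reaction energy is taken between the separate, relaxed molecules of the two sides, right-hand side less left-hand side; neither the kind of energy nor the medium changes: each number is an electronic reaction energy in the gas phase; reactants and products keep the structures optimised at B3LYP-D3(BJ)/def2-SVP, at whichever level their energy is computed; lower means more negative or less positive, and a lower member is named only where the two differ by more than 1.0 kcal/mol.

The 3-nitrophenyl member has a reaction energy of 12.2 kcal/mol at B3LYP-D3(BJ)/def2-SVP, the 4-chlorophenyl member one of 10.1 kcal/mol, so that the 4-chlorophenyl member lies 2.1 kcal/mol lower.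

At ωB97M-V/def2-TZVP, 7.0 kcal/mol is computed as the reaction energy of the 3-nitrophenyl member, 4.5 kcal/mol as that of the 4-chlorophenyl member; the two differ by 2.5 kcal/mol, with the 4-chlorophenyl member the lower.

The difference, the 4-chlorophenyl member's reaction energy less the 3-nitrophenyl member's, is what a formal exchange would cost or give: the 4-chlorophenyl member's reaction forwards together with the 3-nitrophenyl member's backwards.

The step from B3LYP-D3(BJ)/def2-SVP to ωB97M-V/def2-TZVP changes the reaction energy of the 3-nitrophenyl member by -5.2 kcal/mol and that of the 4-chlorophenyl member by -5.6 kcal/mol; the difference was -2.1 kcal/mol and becomes -2.5 kcal/mol: a change of 0.4 kcal/mol.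

In this class, where 240 pairs of 221 reactions are counted, 0.4 kcal/mol is the median size of a difference's change, 5.6 kcal/mol that of a reaction energy's shift; in eight pairs out of ten the change is 1.4 kcal/mol or less; 132 pairs can be ranked at B3LYP-D3(BJ)/def2-SVP, and at ωB97M-V/def2-TZVP the ranking is unchanged in 105, reversed in none and lost, as too close, in 27; this pair was itself counted.

If the pair is a new one of this class, the difference at B3LYP-D3(BJ)/def2-SVP is kept as the estimate at ωB97M-V/def2-TZVP, with 1.4 kcal/mol either way covering eight cases out of ten; in 105 of the 132 ranked pairs the lower member stays the same; single reaction energies are shifted at least twice as much, 5.6 kcal/mol against 0.4 kcal/mol in the median; whether either level is right in itself, these counts do not say.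

Held against that rule, this pair's difference changes by 0.4 kcal/mol, within the rule's 1.4 kcal/mol; and the 4-chlorophenyl member keeps the lower reaction energy from B3LYP-D3(BJ)/def2-SVP to ωB97M-V/def2-TZVP.

How often such an estimate holds was counted on some computed cases of the class; for further cases it may hold less often.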